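Which bonds change in the step `CCOC(N1CCN(CC1)C(N(c1c(SC)ccc[c:5]1)C[CH:7]=[CH2:3])=O)=O>>CSc1ccc[c:5]2c1N(C[CH:7][CH2:3]2)C(=O)N1CCN(C(=O)OCC)CC1`, and how high is its barrier?

C3-C5 has to form, and it is the one new bond drawn; the drawing shows nothing breaking. C3-C7 becomes single. The drawing shows a closure of a six-membered ring by an aryl radical on an allyl group.

In the reactant as drawn, C5 is the ring carbon that bears the unpaired electron, and it stands next to the ring carbon that bears the nitrogen. The methylthio group sits on the other side of that nitrogen-bearing carbon. C3 is the terminal methylene of the allyl group and C7 is its inner carbon, with one more methylene linking C7 to the nitrogen. That nitrogen also bears a carbonyl group, which joins it to the ring holding two nitrogens and the ethyl carbamate. In the product, C3 is bonded to C5, the unpaired electron stands on C7, and a new ring holds the nitrogen, the methylene, C7, C3, C5 and the nitrogen-bearing ring carbon.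

How far apart are C3 and C5 at the saddle point, and how much has C3-C7 changed there? The computed structure shows C3-C5 of length 2.35 Å at the saddle point, alongside C3-C7 at 1.34 Å at the saddle point. For comparison, the calculation yields C3-C7 at 1.32 Å at the path's start. Against these stand C3-C5 at 1.51 Å at the product end and C3-C7 at 1.49 Å at the end of the path.

What does the step cost, and where does it come out? On the energies, counting starts at the reactant-side minimum, with gas-phase electronic energy. A neural network potential named OrbMol v2 supplied the geometries and energies. This step has a barrier of 3.0 kcal/mol. Its balance is a reaction energy of -41.0 kcal/mol from start to end of the path. The barrier comes from a single initial conformer. The potential stands in for ωB97M-V/def2-TZVPD.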